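`F[C@H:8]([CH:9]=[CH2:5])[C@@H:7](c1ccccc1)[CH:2]=[CH2:1]`

The diene carries a fluorine on C8 and a phenyl group on C7, and these two carbons are bonded to each other. C8 also bears the vinyl group made of C9 and C5, while C7 bears the vinyl group made of C2 and C1. The step is drawn as `F[C@H:8]([CH:9]=[CH2:5])[C@@H:7](c1ccccc1)[CH:2]=[CH2:1]>>F/[CH:8]=[CH:9]/[CH2:5][CH2:1]/[CH:2]=[CH:7]\c1ccccc1`. The step drawn here, read from left to right, is a Cope rearrangement. The new bond C5-C1 forms between the two vinyl ends, and C8-C7 breaks. C9-C8 and C7-C2 each rise to a double bond, and C5-C9 and C2-C1 each drop to a single bond. The reacting atoms form a ring of six atoms at the transition state, in the chair shape.

From the structures one would expect partial radical character to build at C7 as C8-C7 stretches, and the phenyl group should delocalize it. The forecaster thought that the fluorine on C8 would help in the same direction, though more weakly. The forecaster reasoned that these effects should bring the barrier beneath that of the unsubstituted parent. The cis arrangement of the styryl double bond should put the phenyl ring in a pseudo-axial position and eat into that stabilization. With the stabilization concentrated on the breaking bond, C8-C7 should run ahead of C5-C1. The gain of a conjugated styryl unit and of a fluorine on a double bond should make the step downhill. The forecaster inferred that a downhill step with a lagging forming bond should have a central transition state. A single concerted stage with one saddle should carry the whole change.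

For the path itself, here the level is B3LYP-D3(BJ)/def2-SVP in the gas phase, energies are told in electronic energy and a barrier is measured from the minimum at the reactant end of the path, save where something else is named. Bond orders are Wiberg bond orders in the IAO basis. The two bonds to watch are C5-C1 and C8-C7. At 3% of the stretch of the path in which the bonds change, the electronic energy at B3LYP-D3(BJ)/def2-SVP in the gas phase is 12.6 kcal/mol above the minimum at the reactant end of the path, with C5-C1 at 2.69 Å (bond order 0.04), C8-C7 at 1.61 Å (0.89).

Where does the transition state lie? 52% of the stretch of the path in which the bonds change lies before the transition state. The blind forecast that the transition state would be central holds: the two forming and breaking bonds have made 48% of their change in bond order at the transition state, on average: by that measure (under 40% early, over 60% late) it is central; where it lies on the way, in per cent of the stretch, is another measure.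

How high is the saddle point? The calculation gives a barrier of 40.7 kcal/mol above the minimum at the reactant end of the path, in electronic energy at ωB97M-V/def2-TZVP//B3LYP-D3(BJ)/def2-SVP in the gas phase. The path itself has a barrier of 31.7 kcal/mol above the minimum at the reactant end of the path, in electronic energy at B3LYP-D3(BJ)/def2-SVP in the gas phase. The blind forecast of 28.0 kcal/mol for the barrier in electronic energy above the minimum at the reactant end of the path at B3LYP-D3(BJ)/def2-SVP in the gas phase was 3.7 kcal/mol too low.

Do C5-C1 and C8-C7 change together or one after the other? The blind forecast that C8-C7 would change before C5-C1 along the path has the numbers leaning for it: the bond orders put C8-C7 ahead, though not by enough on every measure for a firm call. The forecast that the path would run in one stage holds: along the path the bonds change in one stage.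

A second look at C5-C1 and C8-C7 finds that at 50% of the stretch of the path in which the bonds change, the electronic energy at B3LYP-D3(BJ)/def2-SVP in the gas phase is 31.8 kcal/mol above the minimum at the reactant end of the path, with C5-C1 at 2.24 Å (bond order 0.35), C8-C7 at 2.13 Å (0.43). At 50% of that stretch the path is not yet at its end: the energy there lies 35.4 kcal/mol above the minimum at the product end of the path. The step has a reaction energy of -3.6 kcal/mol between the minima at the two ends of the path, in electronic energy at B3LYP-D3(BJ)/def2-SVP in the gas phase.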